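Which bonds have to be made and broken, by atom label, in `CC[C:7](CC#N)([CH2:4]C)[S@:5](C)=[O:9]>>CC/[C:7](CC#N)=[CH:4]/C.C[S:5][OH:9]`?

The step drawn here, read from left to right, is a sulfoxide syn elimination.

One bond has to be made, H4-O9, and two have to be broken, H4-C4 and C7-S5. The reactant is a sulfoxide in which S5, a stereocentre as drawn, carries O9, a methyl group and C7. Besides S5, C7 bears three carbon substituents: a cyanomethyl group, an ethyl group, and a second ethyl group whose methylene carbon is C4. C4 holds H4, another hydrogen and a methyl group. H4 passes from C4 to O9, and S5 leaves C7, taking O9 and its methyl group with it. C4-C7 rises to a double bond, and S5-O9 drops to a single bond. The alkene product has a methyl group and a hydrogen on C4, and an ethyl group and the cyanomethyl group on C7, drawn with the methyl and ethyl groups trans across the double bond. The second product is a sulfenic acid, in which S5 bears the methyl group and O9, and O9 bears the former H4.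

The barriers told here are electronic energies, all at B3LYP-D3(BJ)/def2-SVP; no structure was relaxed in a solvent model: each such model acts on the gas-phase geometries as they are; each barrier stands above the reactant at its lowest located minimum. From the gas phase to a conductor-like polarizable continuum model of acetonitrile this step's barrier goes from 21.9 kcal/mol to 23.3 kcal/mol; the shift with the change of medium is +1.4 kcal/mol. Taking the 127 counted steps of the class together, the shift of the barrier has +2.0 kcal/mol as its median and +0.8 kcal/mol to +3.0 kcal/mol as the span of eight in ten; this step, itself counted, lies within that span. When a further step of the class is taken up, the class's rule gives that step's barrier in the conductor-like model of acetonitrile as the one in the gas phase plus 2.0 kcal/mol; the margin on that is 1.2 kcal/mol (so far does the span reach from its median); the margin tells how well the one medium's barrier can stand in for the other's, nothing on the continuum model's accuracy; with 1.2 kcal/mol of margin on 2.0 kcal/mol, eight cases of ten share the sign of the shift, while its size runs from +0.8 kcal/mol to +3.0 kcal/mol: which way is settled, how far is not. This step's barrier by the rule is 21.9 kcal/mol plus 2.0 kcal/mol, which is 23.9 kcal/mol; in the conductor-like model of acetonitrile the calculation finds 23.3 kcal/mol, and that leaves 0.6 kcal/mol, inside the margin; the barrier in the gas phase, left as it is, lies 1.4 kcal/mol from the value computed in the conductor-like model of acetonitrile. B3LYP-D3(BJ)/def2-SVP puts this step's gas-phase barrier too low: on the same geometries ωB97M-V/def2-TZVP gives 34.1 kcal/mol.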